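A: Start with the drawn structures: `c1(cc(ccc1O)/[CH:4]=[CH:7]/C(/C=C(O)/C=C/c1[nH]ccc1)=O)O.[CH:9]1=[CH:6][CH:1]=[CH:3]C1>>C1[C@H:9]2[CH:6]=[CH:1][C@@H:3]1[C@@H:4](c1cc(O)c(cc1)O)[C@@H:7]2C(/C=C(/C=C/c1[nH]ccc1)O)=O`. In the substrate, C7 is bonded to the ketone carbon, and C4 carries the ring with two hydroxyl groups. In the cyclopentadiene, C3 and C9 are the outer carbons of the diene, joined through a methylene carbon.

B: What differs in the product?

A: C4-C3 and C7-C9 form. C7-C4, C3-C1 and C6-C9 drop to single bonds, and C1-C6 becomes double. Read left to right, the step is a Diels-Alder reaction.

B: What would someone expect from the structures?

A: The forecaster was shown the drawings, the bonds that change, the method and the questions, but no number. The forecaster reasoned that the carbonyl polarises the alkene and makes C4 the electrophilic end. It expected C4-C3 to come out shorter than C7-C9 at the transition state.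

B: How wide a gap?

A: The forecaster expected a moderate gap. It reasoned that the hydroxyl groups would reduce the electrophilicity of C4, and that conjugation between the aryl ring and the enone would be partly given up.

B: And the barrier?

A: The forecaster reasoned that the diene would stack on the large conjugated surface and bind well, which would add to the apparent barrier. It thought some contact would remain at the saddle point, so the increase should fall short of the full binding energy. It expected the aryl group on C4 and the push-pull conjugation of the enol-ketone part to raise the barrier further.

B: Then let us turn to the calculation.

A: The source of energies and coordinates is OrbMol v2, which is a neural network potential. The potential approximates ωB97M-V/def2-TZVPD. A small network taught on like steps at the potential's target DFT level corrected both geometries and energies. The measure is gas-phase electronic energy, from the complex of both partners.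

B: How high is the climb?

A: The calculation returns a barrier that comes to 20.8 kcal/mol. The blind guess of 19.0 kcal/mol for the barrier lies 1.8 kcal/mol under the calculated value. Only one starting conformer and arrangement of the partners was followed.

B: And the overall energy change?

A: The step carries an energy change of -17.6 kcal/mol, from the first minimum to the last. The product has C4-C3 at 1.57 Å at the end of the path and a C7-C9 distance of 1.57 Å at the path's product end.

B: What do the bonds look like at the saddle point?

A: GFN2-xTB gave both the charges and the Wiberg bond orders. The two forming bonds show a C4-C3 bond order of 0.34 at the saddle point and a C7-C9 bond order of 0.30. Next come a C7-C4 bond order of 1.42, a C3-C1 bond order of 1.45 and a C6-C9 bond order of 1.46. Between the two diene double bonds stands a C1-C6 bond order of 1.41.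

B: Now the distances, one at a time.

A: The optimised saddle point shows C4-C3 at 2.17 Å at the transition state. The forecast of 2.11 Å for C4-C3 is 0.06 Å shorter than the calculated value.

B: And the other forming bond?

A: In the same structure there is a C7-C9 distance of 2.21 Å in the transition state. The forecast of 2.39 Å for C7-C9 is 0.18 Å longer than the calculated value. The carbonyl group on the alkene lies under the diene (endo), and the other approach is not told here.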